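Start with what sits where, class, in `C[C:7]#[N+:2][CH2-:9].c1ccc(S[CH:5]=[CH2:1])cc1>>C[C:7]1=[N:2][CH2:9][C@H:5](Sc2ccccc2)[CH2:1]1`: a methyl group sits on C7, and a phenylthio group is attached to C5 through its sulfur. What stands next to the other two reacting carbons? In the left-hand molecule, C9 is a methylene end bonded to N2, with a formal minus charge on C9 and a formal plus charge on N2, and C7 is that molecule's nitrile carbon. In its partner, C1 is the terminal methylene of the carbon-carbon double bond, and C5 carries one hydrogen.

The step drawn here, read from left to right, is a 1,3-dipolar cycloaddition of a nitrile ylide to an alkene.

What do you draw on the right-hand side? Two bonds form: C7-C1 joins the methyl-bearing carbon to the terminal methylene, and C9-C5 joins the methylene end to the sulfur-bearing carbon. C1-C5 drops to a single bond, and C7-N2 drops from a triple to a double bond. And which ring do you get? You get a five-membered ring of four carbons and one nitrogen, running C7, N2, C9, C5, C1. The product is a neutral cyclic imine, with N2 as the imine nitrogen and C7 as the imine carbon. C5 is now a stereocentre, and the drawing gives it one configuration.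

By reaction energy is meant the difference between the separate, relaxed molecules of the two sides; all energies are electronic energies in the gas phase; only the level of the energy changes: the geometries are those of B3LYP-D3(BJ)/def2-SVP.

At B3LYP-D3(BJ)/def2-SVP this step's reaction energy is -72.9 kcal/mol; at B3LYP-D3(BJ)/def2-TZVP it is -67.3 kcal/mol; that is a shift of +5.6 kcal/mol.

Within the class, over 262 counted steps, the median shift is +4.9 kcal/mol and eight of ten fall between +4.1 kcal/mol and +5.8 kcal/mol; this step is among those counted and lies inside that span.

For a further step in this class, the reaction energy at B3LYP-D3(BJ)/def2-TZVP is estimated as the one at B3LYP-D3(BJ)/def2-SVP plus 4.9 kcal/mol, give or take 0.9 kcal/mol (how far the span above reaches from its median); the margin is on the shift between the two levels alone, not on how accurate either level is.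

On this step: -72.9 kcal/mol plus 4.9 kcal/mol gives -68.0 kcal/mol; at B3LYP-D3(BJ)/def2-TZVP the calculation gives -67.3 kcal/mol; the difference, 0.7 kcal/mol, is inside the margin. On the same geometries the more reliable ωB97M-V/def2-TZVP gives this step a reaction energy of -78.9 kcal/mol.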